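`Br[c:2]1[cH:5][cH:7]o[cH:9]1.FC(F)C[CH:1]=[O:6]`

In the first molecule a bromine sits on C2, the ring carbon beside the reacting carbon C9, and the other reacting carbon, C7, carries a hydrogen. In the second, the carbonyl carbon C1 carries a hydrogen and a methylene, and that methylene bears a difluoromethyl group.

What do the two molecules make? The step as drawn is `Br[c:2]1[cH:5][cH:7]o[cH:9]1.FC(F)C[CH:1]=[O:6]>>FC(F)C[C@H:1]1[C@@H:7]2O[C@@H:9]([C:2](Br)=[CH:5]2)[O:6]1`. As drawn, from left to right, this step is a hetero-Diels-Alder reaction of a diene with a heterodienophile. C7-C1 forms and C9-O6 forms, and the reacting atoms make a ring of six atoms in an endo transition state. C1-O6 drops to a single bond, C7-C5 drops to a single bond, C2-C9 drops to a single bond, and C5-C2 rises to a double bond.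

How high should the climb be? The forecaster reasoned that the furan must give up its ring stabilization to reach the bicyclic product. It judged a simple aliphatic carbonyl a weak partner for such a diene. The bromine on C2 should not help a diene that needs electron density. These features should push the barrier up.

And the energy of the whole step? Two new sigma bonds should release energy. The forecaster reasoned that the lost ring stabilization and the bridged framework would claw much of it back. The step was expected to stay downhill.

How high is the climb in the calculation? For the calculation, what follows is electronic energy at ωB97M-V/def2-TZVP on geometries from B3LYP-D3(BJ)/def2-SVP in the gas phase, with each barrier counted from the separated molecules, wherever nothing else is named. The saddle point stands at a barrier of 23.0 kcal/mol at ωB97M-V/def2-TZVP//B3LYP-D3(BJ)/def2-SVP in the gas phase, in electronic energy, above the separated molecules. The blind forecast of 29.0 kcal/mol for the barrier in electronic energy above the separated molecules at ωB97M-V/def2-TZVP//B3LYP-D3(BJ)/def2-SVP in the gas phase proved 6.0 kcal/mol too high.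

Does the barrier keep its value across kinds of energy? Zero-point energy is the vibrational energy a molecule keeps even at absolute zero. With that term the step shows a barrier of 25.0 kcal/mol at ωB97M-V/def2-TZVP//B3LYP-D3(BJ)/def2-SVP in the gas phase, in electronic energy with zero-point energy, above the separated molecules. Enthalpy comes next, with a barrier of 24.0 kcal/mol at ωB97M-V/def2-TZVP//B3LYP-D3(BJ)/def2-SVP in the gas phase, in enthalpy, above the separated molecules. Free energy, with its treatment of the low modes, brings a barrier of 39.3 kcal/mol at ωB97M-V/def2-TZVP//B3LYP-D3(BJ)/def2-SVP in the gas phase, in free energy (low modes after Grimme, 1 atm), above the separated molecules. The standard state is the remaining change, with a barrier of 37.4 kcal/mol at ωB97M-V/def2-TZVP//B3LYP-D3(BJ)/def2-SVP in the gas phase, in free energy (low modes after Grimme, 1 M), above the separated molecules.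

What do other levels say? Level after level on the same structures (the saddle point and the minima on both sides, from B3LYP-D3(BJ)/def2-SVP), the barrier in electronic energy above the separated molecules in the gas phase reads 20.4 kcal/mol at B3LYP-D3(BJ)/def2-SVP, 24.7 kcal/mol at B3LYP-D3(BJ)/def2-TZVP, 22.3 kcal/mol at ωB97X-D/def2-SVP, 25.8 kcal/mol at ωB97X-D/def2-TZVP and 23.0 kcal/mol at ωB97M-V/def2-TZVP.

And a surrounding medium? The barrier, counted from the separated molecules, rises by 1.2 kcal/mol on the way from the gas phase into the SMD (solvation model based on density) continuum model of acetonitrile, at B3LYP-D3(BJ)/def2-SVP, in electronic energy. The barrier, counted from the separated molecules, moves by 0.6 kcal/mol on the way from the gas phase into the SMD (solvation model based on density) continuum model of toluene, at B3LYP-D3(BJ)/def2-SVP, in electronic energy: the two values count as about the same.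

Where does the step lead? The step has a 1.9 kcal/mol reaction energy at ωB97M-V/def2-TZVP//B3LYP-D3(BJ)/def2-SVP in the gas phase, in electronic energy, between the minima at the two ends of the path. It also has a -2.4 kcal/mol reaction energy at ωB97M-V/def2-TZVP//B3LYP-D3(BJ)/def2-SVP in the gas phase, in electronic energy, between the separate, relaxed molecules of the two sides. The blind forecast of -6.0 kcal/mol for the reaction energy in electronic energy between the separate, relaxed molecules of the two sides at ωB97M-V/def2-TZVP//B3LYP-D3(BJ)/def2-SVP in the gas phase proved 3.6 kcal/mol too low.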